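Four bonds change in `C[C:4]#[N+:5][S-:1].C[C:3](c1cccnc1)=[CH2:8]>>C[C:4]1=[N:5][S:1][C@:3](C)(c2cccnc2)[CH2:8]1`: C4-C8 and S1-C3 have to be made, C4-N5 drops to a double bond and C8-C3 drops to a single bond. Nothing is broken outright, and every atom of both starting materials ends up in the product. Take the chain in `C[C:4]#[N+:5][S-:1]` from one end to the other: a methyl group stands on C4, C4 is triple-bonded to N5, and N5 carries S1 at the end. The drawing gives N5 a formal plus charge and S1 a formal minus charge. The alkene `[CH2:8]=[C:3](C)c1cccnc1` brings the double bond between C3 and C8. C3 carries a methyl group and a six-membered ring that holds one nitrogen, with one ring carbon between the point of attachment and the ring nitrogen, while C8 is a plain methylene end. The new bonds tie C4 and S1 to the two carbons of that double bond: S1 goes to C3, which holds both substituents, and C4 goes to C8. Three ring atoms come from the chain and two from the alkene, so `C[C:4]1=[N:5][S:1][C@:3](C)(c2cccnc2)[CH2:8]1` contains a five-membered ring. Walking round it, the sequence is C4, N5, S1, C3, C8, and back to C4. In the product C4 keeps its methyl group and is double-bonded to N5, and the formal charges on N5 and S1 are gone. C3 now holds four different groups, namely S1, C8, the methyl group and the nitrogen-bearing six-membered ring, so it is a stereocentre, and the product is drawn with one configuration there. The nitrogen-bearing six-membered ring bears no labels and no bond in it changes as drawn.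

Each number in a solvent rests on single points at the gas-phase geometries, in electronic energy at B3LYP-D3(BJ)/def2-SVP, and is set against the gas phase; the barrier is counted from the complex of the two partners; up to 0.5 kcal/mol counts as about the same. For this pair the calculation finds a barrier of 13.3 kcal/mol in the gas phase. Acetonitrile raises the barrier by 0.5 kcal/mol in the conductor-like model and raises it by 0.4 kcal/mol in SMD: both count as about the same as in the gas phase. Toluene raises the barrier by 0.2 kcal/mol in the conductor-like model and raises it by 0.1 kcal/mol in SMD: both count as about the same as in the gas phase. Between the two solvents in the conductor-like model the barrier differs by 0.3 kcal/mol, which counts as about the same. The charges are IAO charges. The labelled atoms are S1, N5 and C4 of the chain and C3 and C8 of the alkene; at them C4-C8 and S1-C3 form, C4-N5 drops to a double bond and C8-C3 drops to a single bond. Signs aside, the labelled atoms bear about as much charge at the transition state as at the reactant end of the path. Of every 100 steps computed alike whose labelled atoms bear about as much charge, signs aside, at the transition state, acetonitrile in the conductor-like model lowers the barrier in 48, leaves it about the same in 35 and raises it in 17: this step is one of the 35 with about the same barrier; in SMD acetonitrile leaves this step's barrier about the same.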